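Exam question: follow the step `O=[C:5]=[C:8](F)F.CC(C)(C(F)(F)F)[C:6]#[CH:7]>>CC(C)(C(F)(F)F)[C:6]1=[CH:7][C:8](F)(F)[C:5]1=O` along its path, from the reactant end to the product end, and say how its bonds change.

Answer. In the ketene `O=[C:5]=[C:8](F)F`, C8 carries two fluorine atoms and is double-bonded to C5, which in turn is double-bonded to the oxygen atom. In the alkyne `CC(C)(C(F)(F)F)[C:6]#[CH:7]`, C7 is the terminal carbon and carries one hydrogen atom, while C6 carries a quaternary carbon with two methyl groups and a trifluoromethyl group. The product `CC(C)([C:6]1=[CH:7][C:8](F)(F)[C:5]1=O)C(F)(F)F` holds a four-membered ring. Two bonds form to close it: C8-C7 joins the carbon bearing the fluorine atoms to the terminal alkyne carbon, and C5-C6 joins the carbonyl carbon of the ketene to the alkyne carbon bearing the substituent. C8-C5, drawn double in the ketene, is drawn single in the product, and C6-C7, drawn triple in the alkyne, is drawn double there. As drawn, from left to right, this step is a [2+2] cycloaddition of a ketene with an alkyne to a cyclobutenone.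

The path is told in energies and in bond orders. Unless the sentence names something else, read every energy as electronic energy at B3LYP-D3(BJ)/def2-SVP in the gas phase and every barrier as measured from the complex of the two partners. The charges are IAO charges and the bond orders are of Wiberg's kind, in the IAO basis.

The distances to watch are C8 to C7 and C5 to C6. Once 1% of the stretch of the path in which the bonds change lies behind, the electronic energy at B3LYP-D3(BJ)/def2-SVP in the gas phase has come to 5.0 kcal/mol above the complex of the two partners; C8-C7 measures 2.92 Å (bond order 0.02), C5-C6 measures 2.41 Å (0.10).

Where does the transition state lie? The transition state comes at 18% of the stretch of the path in which the bonds change.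

How high does the transition state stand? The calculation gives an 8.1 kcal/mol barrier above the complex of the two partners, in electronic energy at B3LYP-D3(BJ)/def2-SVP in the gas phase. Beside it stands a 10.6 kcal/mol barrier above the complex of the two partners, in electronic energy at ωB97M-V/def2-TZVP//B3LYP-D3(BJ)/def2-SVP in the gas phase.

Which of the two new bonds has come further at the transition state? At the transition state, C8-C7 is less advanced than C5-C6.

How far have the two come on average at that point? At the transition state the two forming bonds stand, on average, at 21% of their change in bond order; under 40% counts as early and over 60% as late, so it is early; the per cent of the stretch measures something else, the place on the way.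

Do C8-C7 and C5-C6 change together or one after the other? Along the path C8-C7 lags behind C5-C6.

At which place on the path is each new bond midway through its change? C5-C6 is half changed at 24% of the stretch of the path in which the bonds change, and C8-C7 is half changed at 67% of that stretch.

The path runs in two stages through a single transition state, with no minimum between them.

The bond to look at next is C8-C7. Once 76% of the stretch of the path in which the bonds change lies behind, the electronic energy at B3LYP-D3(BJ)/def2-SVP in the gas phase has come to 8.3 kcal/mol below the complex of the two partners; C8-C7 measures 2.09 Å (bond order 0.61), C5-C6 measures 1.52 Å (0.89).

The path goes on beyond the point at 76% of that stretch: the energy there is still 62.0 kcal/mol above the minimum at the product end of the path. The step has a reaction energy that comes to -70.3 kcal/mol between the minima at the two ends of the path, in electronic energy at B3LYP-D3(BJ)/def2-SVP in the gas phase.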